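Let us start with the bonds, and you can follow them on `N[CH:6]([CH3:1])[CH:4](O)[C:8](=O)O>>N/[CH:6]=[CH:4]/O.O=[C:8](O)[CH3:1]`. C6-C1 breaks, C4-C8 breaks, and C1-C8 forms. What does that mean in words? In `[CH3:1][CH:6](N)[CH:4](O)[C:8](=O)O` the methyl carbon C1 sits on C6, the carbon that also bears the amino group. The carboxyl carbon C8 sits on C4, the carbon that bears the hydroxyl group. The methyl group leaves C6, the carboxyl group leaves C4, and the two departing carbons join each other to give `CC(=O)O`. What is left of the chain? C4-C6 rises to a double bond, and you get `N/C=C/O`, with the amino group on one end and the hydroxyl group on the other.

Which atoms take part at the saddle point? C1, C6, C4 and C8, and there the reacting atoms form a ring of four atoms.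

Now you need an energy, and an energy needs a convention. Here it is: what follows is electronic energy at B3LYP-D3(BJ)/def2-SVP in the gas phase wherever nothing else is named, with each barrier counted from the minimum at the reactant end of the path. The saddle point and the minima on both sides of it were optimised at B3LYP-D3(BJ)/def2-SVP, and every other level is a single point on those structures.

Two questions are open. How high is the barrier for this exchange of carbon-carbon bonds? And what does each of the other levels make of the same saddle point?

Take the barriers one level after another. For this step the calculation finds that with the saddle point and the minima on both sides kept as optimised at B3LYP-D3(BJ)/def2-SVP, the barrier in electronic energy above the minimum at the reactant end of the path in the gas phase comes to 77.3 kcal/mol at B3LYP-D3(BJ)/def2-SVP, 77.9 kcal/mol at B3LYP/def2-SVP and 80.4 kcal/mol at M06-2X/def2-TZVP.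

Next, the reaction energies, in the same order of levels. At the level of the geometries you have a reaction energy of 14.5 kcal/mol in electronic energy between the minima at the two ends of the path at B3LYP-D3(BJ)/def2-SVP in the gas phase. With the dispersion term left out comes a reaction energy of 11.0 kcal/mol in electronic energy between the minima at the two ends of the path at B3LYP/def2-SVP//B3LYP-D3(BJ)/def2-SVP in the gas phase. The third level yields a reaction energy of 17.3 kcal/mol in electronic energy between the minima at the two ends of the path at M06-2X/def2-TZVP//B3LYP-D3(BJ)/def2-SVP in the gas phase.

Only now the shifts. What does the dispersion term do to the barrier? As computed, at B3LYP-D3(BJ)/def2-SVP, in electronic energy, the D3(BJ) dispersion term moves the barrier, counted from the minimum at the reactant end of the path, by 0.6 kcal/mol, which counts as about the same. And the third level? Here, set against B3LYP-D3(BJ)/def2-SVP, M06-2X/def2-TZVP//B3LYP-D3(BJ)/def2-SVP raises the barrier, counted from the minimum at the reactant end of the path, by 3.2 kcal/mol, both in electronic energy in the gas phase.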